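The starting point is the drawn reaction `O=C(C(F)(F)F)[C:1]#[N+:4][S-:2].CC(C)(C)[C:6]#[CH:5]>>CC(C)(C)[c:6]1[s:2][n:4][c:1](C(=O)C(F)(F)F)[cH:5]1`. The forecaster judged the molecule on the left to be a high-energy, easily decomposed dipole and the ring on the right to be very stable. As drawn, from left to right, this step is a 1,3-dipolar cycloaddition of a nitrile sulfide to an alkyne. Partner A is `O=C([C:1]#[N+:4][S-:2])C(F)(F)F`, which bears C1, S2 and N4, and partner B is `[CH:5]#[C:6]C(C)(C)C`, which bears C5 and C6. In the drawn structures the trifluoroacetyl group stands on C1, the tert-butyl group stands on C6, and C5 carries a hydrogen. S2 is bonded to N4. C1-C5 and S2-C6 are the two bonds that must form, and the new five-membered ring holds S2, N4, C1, C5 and C6.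

The forecaster reasoned that the trifluoroacetyl group would make C1 an electrophilic end of the dipole. It reasoned that C5 should be the more nucleophilic alkyne carbon and should pair with C1. The forecaster argued that soft, large sulfur would tolerate the tert-butyl end at C6. The forecaster expected a strongly exothermic step from so energetic a dipole and so stable a ring, and the transition state should then be early, with both forming bonds still long. The forecaster expected C1-C5 to sit at the distance of a leading bond. It reasoned that S2-C6 would be noticeably longer because sulfur is large and that bond should form later. The forecaster reasoned that good orbital matching and little required distortion should keep the barrier above the prereactive complex down.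

The calculation locates a saddle point with a single imaginary frequency of 278i cm-1. The first question put to this optimised structure is how far apart the reacting atoms still stand. The carbon end has C1-C5 measuring 2.13 Å at the transition state, and the forecast of 2.20 Å for C1-C5 is 0.07 Å longer than the calculated value and counts as a hit. The sulfur end has S2-C6 measuring 3.48 Å. The forecast of 2.55 Å for S2-C6 is 0.93 Å shorter than the calculated value. The finished ring has C1-C5 measuring 1.43 Å at the product end of the path and S2-C6 measuring 1.75 Å.

The next question is how much of each new bond exists at this point. The bond orders are of Wiberg's kind, in the IAO basis and the charges are IAO charges, at B3LYP-D3(BJ)/def2-SVP. The saddle point carries a C1-C5 bond order of 0.28 at the transition state and an S2-C6 bond order of 0.12. The two drawn triple bonds stand at a C1-N4 bond order of 2.07 and a C5-C6 bond order of 2.61. C1-C5 has covered 23% of the way to its product bond order, and S2-C6 has covered 10% of the way to its product bond order. The two forming bonds have made 16% of their change in bond order on average, with a synchronicity of 0.63 at the transition state. As to where the saddle point lies on the path, the blind forecast that the transition state would be early holds: this is an early transition state. Along the path the bonds change in one stage, and along the path S2-C6 lags behind C1-C5. Of the stretching of the two forming bonds in the imaginary mode, C1-C5 makes up 88%.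

Then comes the question of how charge is shared between the two molecules. Partner B has given up 0.10 e of charge at the transition state, and partner A has taken up 0.10 e of charge at the transition state. On the atoms of the forming bonds, C6 goes from a charge of -0.03 e on C6 at the reactant end of the path to a charge of 0.03 e on C6 at the transition state, and C1 goes from a charge of 0.06 e on C1 at the reactant end of the path to a charge of 0.05 e on C1 at the transition state.

Energy comes next. Energies are given in electronic energy at B3LYP-D3(BJ)/def2-TZVP//B3LYP-D3(BJ)/def2-SVP in the gas phase, unless something else is named, and a barrier is counted from the complex of the two partners. The cost of reaching the saddle-point shapes is split between the partners: the electronic distortion energy of partner B at B3LYP-D3(BJ)/def2-SVP in the gas phase, 4.5 kcal/mol, is smaller than that of partner A, 9.1 kcal/mol. Against this distortion stands an electronic interaction energy of -14.4 kcal/mol between the two distorted partners at the transition state at B3LYP-D3(BJ)/def2-SVP in the gas phase. The path as a whole carries a reaction energy of -80.4 kcal/mol in electronic energy between the minima at the two ends of the path at B3LYP-D3(BJ)/def2-TZVP//B3LYP-D3(BJ)/def2-SVP in the gas phase. The height of the saddle point remains as the final question. The barrier in electronic energy above the complex of the two partners in the gas phase, always with the saddle point and the minima on both sides as optimised at B3LYP-D3(BJ)/def2-SVP, comes to 6.2 kcal/mol at B3LYP-D3(BJ)/def2-SVP, 7.6 kcal/mol at M06-2X/6-31G(d), 5.2 kcal/mol at PBE0-D3(BJ)/def2-SVP, 10.0 kcal/mol at ωB97M-V/def2-TZVP and 7.0 kcal/mol at B3LYP-D3(BJ)/def2-TZVP. The blind forecast of 13.0 kcal/mol for the barrier in electronic energy above the complex of the two partners at B3LYP-D3(BJ)/def2-TZVP//B3LYP-D3(BJ)/def2-SVP in the gas phase lies 6.0 kcal/mol over the calculated value. On the same geometries the more reliable ωB97M-V/def2-TZVP gives this step a reaction energy of -92.1 kcal/mol.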